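`CC(C)(C)[C:5](=[CH2:9])[CH2:2][O:1][C:8]#[N:4]>>CC(C)(C)[C:5]([CH2:9][N:4]=[C:8]=[O:1])=[CH2:2]`

`COC(=O)O[C:5](=[CH2:9])[CH2:2][O:1][C:8]#[N:4]>>COC(=O)O[C:5]([CH2:9][N:4]=[C:8]=[O:1])=[CH2:2]`

The pair shown is made of two reactions of a single class: from left to right as drawn, a [3,3]-sigmatropic rearrangement of an allylic cyanate or thiocyanate to an isocyanate or isothiocyanate each time.

Both members are built on the same reacting chain of six atoms: C9, C5, C2, O1, C8, N4. On the left-hand side of each reaction stands an allylic cyanate: C9 and C5 share the double bond, C2 is the methylene carbon that carries O1, and O1 carries the cyano carbon C8, which is triple-bonded to N4. On the right-hand side stands an allylic isocyanate: N4 is bound to C9, and C8 sits between N4 and O1 in an isocyanate group. New on the right is the bond N4-C9; gone is the bond O1-C2. The other changes lie between atoms that stay joined. C5-C9 drops to a single bond, and C2-C5 rises to a double bond. C8-O1 rises to a double bond, and N4-C8 is a triple bond on the left and a double bond on the right. The one group that differs stands on C5 on both sides: the tert-butyl member has a tert-butyl group there, bound through its central carbon, and the methoxycarbonyloxy member has a methoxycarbonyloxy group, bound through an oxygen atom. C5 is itself an atom whose bonds change, and its neighbours C9 and C2 are the carbon ends of the bond that forms and the bond that breaks.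

Two reaction energies within 1.0 kcal/mol of each other are too close to call; otherwise the more negative one is named as the lower; a reaction energy is, for both members, the difference between the reactant and the product, each at its lowest located minimum, left-hand side subtracted from right-hand side; the structures of reactants and products were optimised once, at B3LYP-D3(BJ)/def2-SVP, and both levels use them; only the level changes; the reaction energies stay electronic and in the gas phase.

At M06-2X/def2-TZVP, -24.8 kcal/mol is computed as the reaction energy of the tert-butyl member, -26.4 kcal/mol as that of the methoxycarbonyloxy member; the difference comes to 1.6 kcal/mol, and the lower value belongs to the methoxycarbonyloxy member.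

The tert-butyl member's reaction energy at ωB97M-V/def2-TZVP amounts to -25.9 kcal/mol, the methoxycarbonyloxy member's to -27.6 kcal/mol: the methoxycarbonyloxy member is lower in reaction energy by 1.7 kcal/mol.

The difference, the methoxycarbonyloxy member's reaction energy less the tert-butyl member's, is what a formal exchange would cost or give: the methoxycarbonyloxy member's reaction forwards together with the tert-butyl member's backwards.

From M06-2X/def2-TZVP to ωB97M-V/def2-TZVP, -1.1 kcal/mol is the shift of the tert-butyl member's reaction energy and -1.2 kcal/mol that of the methoxycarbonyloxy member's; the difference between the two changes by 0.1 kcal/mol, from -1.6 kcal/mol to -1.7 kcal/mol.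

From 148 reactions of this class 206 pairs were formed and counted: signs aside, the median is 1.7 kcal/mol for a reaction energy's shift and 0.4 kcal/mol for a difference's change, and 0.7 kcal/mol bounds the change in eight pairs out of ten; 148 pairs can be ranked at M06-2X/def2-TZVP, and at ωB97M-V/def2-TZVP the ranking is unchanged in 142, reversed in none and lost, as too close, in 6; this pair is part of that count.

If a further pair from the class is to be judged, the difference at ωB97M-V/def2-TZVP can be put equal to the one at M06-2X/def2-TZVP, a rule that is off by 0.7 kcal/mol or less eight times out of ten; of the 148 ranked pairs the ranking survives in 142; one reaction energy alone shifts by 1.7 kcal/mol in the median, at least double the 0.4 kcal/mol of a difference; the accuracy of either level is not what these counts test.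

Held against that rule, this pair's difference changes by 0.1 kcal/mol, within the rule's 0.7 kcal/mol; and the methoxycarbonyloxy member keeps the lower reaction energy from M06-2X/def2-TZVP to ωB97M-V/def2-TZVP.

How often such an estimate holds was counted on some computed cases of the class; for further cases it may hold less often.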